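The atoms stay. The bonds stay. Start and end are drawn alike.

`n1[c:1]([CH:10]2CCCCC2)[n:3](-[c:7]2[c:8](c(cc[cH:6]2)Cl)[F:5])[c:9](c1-c1oc(nn1)N)-[c:4]1cc(c(F)cc1)Cl`

I look for what moves. The chlorofluorophenyl ring on N3 turns about N3-C7. No bond forms or breaks: this is a biaryl-type turn through the plane. I look at what flanks that bond. Around N3-C7, C9 bears an aryl ring, C1 bears a branched alkyl carbon, C6 bears a hydrogen and C8 bears a fluorine. The geometries and energies stem from a neural network potential named OrbMol v2.

The forecaster saw that the turning ring carried a real ortho substituent only at F5, while the imidazole was crowded on both flanks by the cyclohexyl and the chlorofluorophenyl groups. The ring was therefore expected to start almost perpendicular to the imidazole, where the ortho contacts were relieved and little conjugation across the nitrogen-carbon bond was lost, and the asymmetry between fluorine and hydrogen, with some attraction between the fluorine and the neighbouring ring face, was thought to leave it a little short of a right angle. For the flat form the forecaster took the lighter pairing, with H6 passing the cyclohexyl, whose methine H10 could point away or inward, and F5 passing the aryl on C9. That aryl was expected to stay roughly perpendicular to the imidazole, pressing the fluorine against its ipso carbon and pi face rather than its edge. Fluorine was small, and the imidazole ring splayed its outer bonds, which opened the bay regions compared with a biaryl of benzene rings. Even so, both contacts looked real, the transition state also had to bend the bond at N3 in plane and push the C1 and C9 substituents apart, and the regained conjugation repaid little. The forecaster settled on a moderate barrier, well above that of a simple aryl azole and below that of a locked atropisomer.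

Now the calculation. The potential was fitted to ωB97M-V in def2-TZVPD. I follow the turn. Going through the plane brings C1 past C6 and C9 past C8. The passage with C1 facing C8 was not computed. I read the angle of the ring first. The twist about N3-C7 is about 85° at the outset, 12° at the top and about 75° at the finish. The guess for the twist at the start, 80°, lay about 5° too narrow. I go to the contacts. Where C1 passes C6, the nearest approach is H10···H6 at 1.72 Å. Where C9 passes C8, C4···F5 closes to 2.49 Å at the top. I check the turning bond itself. At the top N3-C7 stands at 1.44 Å; it is 1.42 Å at the outset and 1.42 Å at the finish. At the top the angle N3-C7-C8 comes to 125°; it is 120° at the outset and 119° at the finish. The torsion C1-N3-C7-C8 is -172° at the top. Then I turn to the energies. Barriers start from the starting form, as gas-phase electronic energy. The end lies at 0.3 kcal/mol against the start, which counts as level. The path climbs over a 24.0 kcal/mol barrier. The path began from a single initial conformer. The guess for the barrier, 17.0 kcal/mol, proved 7.0 kcal/mol too low.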